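`O=[c:7]1[o:4][c:9](-c2ccc(F)cc2)[n:1][s:8]1`

Bonds to keep track of: C9-O4 and S8-C7, in this reaction: `O=[c:7]1[o:4][c:9](-c2ccc(F)cc2)[n:1][s:8]1>>O=[C:7]=[O:4].Fc1ccc([C:9]#[N+:1][S-:8])cc1`.

Note on the starting molecule: it is a neutral five-membered ring, and going round it gives C7, O4, C9, N1, S8 and back to C7. C7 is the carbonyl carbon, with an oxygen outside the ring and O4 and S8 as its ring neighbours. C9 sits between O4 and N1 and carries the one substituent on the ring, a phenyl group with fluorine at its para position. N1 and S8 are bonded to each other and carry nothing outside the ring.

What happens: C9-O4 breaks and S8-C7 breaks, and the ring comes apart into two molecules. One is carbon dioxide, made of C7, O4 and the carbonyl oxygen, and C7-O4 rises to a double bond. In the other, C9-N1 rises to a triple bond, N1 bears a formal positive charge, and S8 is a terminal atom with a formal negative charge.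

We have computed 30 reactions of this reaction's class ourselves and counted them into a card (the numbers of one class's reactions, counted together); as drawn, each of them is a loss of carbon dioxide from a 1,3,4-oxathiazol-2-one to a nitrile sulfide; these reactions all start from a 1,3,4-oxathiazol-2-one with an aryl, hetaryl, alkyl or substituted alkyl group at position 5. At ωB97M-V/def2-TZVP//B3LYP-D3(BJ)/def2-SVP in the gas phase, all energies are electronic; a barrier counts from the minimum at the reactant end of the path. From 38.6 kcal/mol to 43.3 kcal/mol run the middle eight tenths of the card's barriers; the median of all is 42.1 kcal/mol. On its own members, one left out at a time, the card's estimate errs by 1.7 kcal/mol on the mean and stays within two kcal/mol for 70% of them. The other members' median gives this reaction 42.1 kcal/mol. Computed for this reaction itself, the barrier is 41.8 kcal/mol. Of the card's barriers eight in ten fill a range, and this one lies inside it. At 0.3 kcal/mol too high, the estimate's miss is smaller than the card's mean error of 1.7 kcal/mol. At the saddle point, C9-O4 spans 2.01 Å to 2.05 Å over the card's middle eight tenths, is estimated at 2.04 Å and calculated at 2.05 Å; S8-C7 spans 2.18 Å to 2.25 Å over the card's middle eight tenths, is estimated at 2.21 Å and calculated at 2.20 Å.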